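`CS[C:9]([O:6][C@@H:4](CC(F)(F)F)[CH2:5]C)=[S:8]`

The bonds to make and break are H5-S8, H5-C5 and C4-O6, and the labels in the reaction as drawn place them: `CS[C:9]([O:6][C@@H:4](CC(F)(F)F)[CH2:5]C)=[S:8]>>C/[CH:5]=[CH:4]/CC(F)(F)F.CS[C:9](=[O:6])[SH:8]`. The step drawn here, read from left to right, is a Chugaev elimination.

On the left stands one molecule, `C[CH2:5][C@H:4](CC(F)(F)F)[O:6][C:9](=[S:8])SC`, a xanthate ester. C9 carries a methylthio group, the doubly bonded sulfur S8 and the oxygen O6, and O6 links it to C4. C4 is a stereocentre bearing one hydrogen and a trifluoroethyl group, and it is joined to C5. C5 carries a methyl group, H5 and one further hydrogen.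

On the right stand two molecules. `C/[CH:5]=[CH:4]/CC(F)(F)F` is an alkene with the methyl group on C5 and the trifluoroethyl group on C4, drawn trans across the double bond. `CS[C:9](=[O:6])[SH:8]` is a thiol built on C9, carrying the methylthio group.

H5 passes from C5 to S8: H5-S8 forms and H5-C5 breaks. C4-O6 breaks as well. C5-C4 rises to a double bond, O6-C9 rises to a double bond, and C9-S8 drops to a single bond. At the transition state the six atoms H5, S8, C9, O6, C4 and C5 form a ring.

One set of geometries, optimised at B3LYP-D3(BJ)/def2-SVP, serves both levels; a reaction energy is the difference between the separate, relaxed molecules of the two sides; the comparison is of electronic energies in the gas phase. At B3LYP-D3(BJ)/def2-SVP this step's reaction energy is 15.3 kcal/mol; at B3LYP-D3(BJ)/def2-TZVP it is 7.6 kcal/mol: a shift of -7.7 kcal/mol. Among the 224 steps counted for this class, the median shift is -6.0 kcal/mol and eight of ten fall between -7.4 kcal/mol and -5.0 kcal/mol; this step is among those counted and lies under that span. For a further step in this class, take 6.0 kcal/mol off the value at B3LYP-D3(BJ)/def2-SVP, and the result estimates that step's reaction energy at B3LYP-D3(BJ)/def2-TZVP; 1.4 kcal/mol is the margin, as far as that span reaches from the median; such a margin covers the move from one level to the other and says nothing of the error left at the second. Worked on this step, 15.3 kcal/mol less 6.0 kcal/mol makes 9.3 kcal/mol, against 7.6 kcal/mol at B3LYP-D3(BJ)/def2-TZVP; the difference, 1.7 kcal/mol, is outside the margin; the rule aside, 7.7 kcal/mol separates the value at B3LYP-D3(BJ)/def2-SVP from the value at B3LYP-D3(BJ)/def2-TZVP.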